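The bonds to be made and broken stand in the drawn reaction `O=[N+]([O-])c1cccc(C[C:2]#[CH:9])c1.Cl[B:5](Cl)[Cl:4]>>O=[N+]([O-])c1cccc(C/[C:2](=[CH:9]/[B:5](Cl)Cl)[Cl:4])c1`: C9-B5 and C2-Cl4 form, and B5-Cl4 breaks. The step drawn here, read from left to right, is a haloboration of an alkyne, boron and the halogen adding to one side over four centres. The left side holds two molecules. The organic molecule is a benzene ring with two substituents meta to each other, a nitro group and a propargyl group. In that propargyl group a methylene carbon is joined to the ring and to C2, and C2 is joined by a triple bond to C9, which carries one hydrogen and stands at the end of the chain. The other molecule is boron trichloride, in which B5 bears three chlorine atoms, one of them Cl4. The right side holds a single molecule, an alkenyl dichloroborane with a chlorine atom on its other alkene carbon. Cl4 passes from B5 to C2, and B5 takes up a bond to C9. The C9-C2 link, a triple bond on the left, is a double bond on the right. In the product C2 bears Cl4, the methylene carbon and C9; C9 bears B5, its hydrogen and C2; B5 bears C9 and two chlorine atoms. The drawing places B5 and Cl4 cis to each other across the C9-C2 double bond, with the methylene carbon trans to B5 and cis to the hydrogen on C9. Both levels are run on one set of geometries, from B3LYP-D3(BJ)/def2-SVP; all energies are electronic energies in the gas phase; reaction energies are differences between the separate, relaxed molecules of the two sides. The reaction energy of this step is -23.8 kcal/mol at B3LYP-D3(BJ)/def2-SVP, -19.7 kcal/mol at ωB97M-V/def2-TZVP: a shift of +4.1 kcal/mol. Among the 87 steps counted for this class, the shift has a median of +4.0 kcal/mol, eight of ten from +3.0 kcal/mol to +4.4 kcal/mol; this step, one of those counted, lies inside that span. As to a further step of the class, the reaction energy at ωB97M-V/def2-TZVP is estimated as the one at B3LYP-D3(BJ)/def2-SVP plus 4.0 kcal/mol, give or take 1.0 kcal/mol (how far that span reaches from its median); the margin is on the shift between the two levels alone, not on how accurate either level is. Worked on this step, -23.8 kcal/mol plus 4.0 kcal/mol makes -19.8 kcal/mol, against -19.7 kcal/mol at ωB97M-V/def2-TZVP; the two values lie 0.1 kcal/mol apart, inside the margin; without the median shift the two values lie 4.1 kcal/mol apart.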